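`C=C/[CH:8]=[C:3](CC)\[CH:2]=[CH:7]/[CH3:5]>>C=C[CH2:8]/[C:3](CC)=[CH:2]\[CH:7]=[CH2:5]`
`C=C/[CH:8]=[C:3](C1CCC1)\[CH:2]=[CH:7]/[CH3:5]>>C=C[CH2:8]/[C:3](C1CCC1)=[CH:2]\[CH:7]=[CH2:5]`
Each of the two reactions drawn here, read from left to right, is a [1,5]-sigmatropic hydrogen shift.

The ethyl member and the cyclobutyl member share one reacting framework: a chain of five carbons, C5, C7, C2, C3 and C8. C5 is the carbon of a terminal methyl group, C7 and C2 are joined by a double bond, and C3 and C8 are joined by another. C8 also bears a vinyl group, so each reactant is an open-chain conjugated triene. In both reactions H5-C5 breaks and H5-C8 forms, which carries H5 from one end of the five-carbon chain to the other. In the same step, C5-C7 rises to a double bond, C7-C2 drops to a single bond, C2-C3 rises to a double bond and C3-C8 drops to a single bond. The one group that differs stands on C3: an ethyl group in the ethyl member, a cyclobutyl group in the cyclobutyl member. C3 is not one of the two carbons that exchange H5; it is bonded directly to C8, the atom that receives H5. The cyclobutyl group is a saturated ring of four carbons. Each product is an open-chain conjugated diene with its double bonds at C2-C3 and C5-C7, and its C8 is a methylene carbon bearing the vinyl group.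

For either member a barrier is the height above the reactant at its lowest located minimum; at 1.0 kcal/mol or less a gap counts as too close to call; the level B3LYP-D3(BJ)/def2-SVP and the gas phase apply to every barrier here; both kinds of energy are computed on one set of geometries, optimised at B3LYP-D3(BJ)/def2-SVP, with the harmonic frequencies from there; a zero-point-corrected energy holds the electronic energy and the zero-point energy of the harmonic vibrations. In electronic energy one finds a barrier of 37.6 kcal/mol for the ethyl member and of 38.5 kcal/mol for the cyclobutyl member; the gap, 0.9 kcal/mol, is too close to call. The barriers in the zero-point-corrected energy are 34.5 kcal/mol for the ethyl member and 35.6 kcal/mol for the cyclobutyl member; the gap is 1.1 kcal/mol, and the lower barrier is the ethyl member's. The ethyl member's barrier moves by -3.1 kcal/mol from electronic energy to the zero-point-corrected energy, the cyclobutyl member's by -2.9 kcal/mol; the cyclobutyl member's barrier less the ethyl member's makes a gap of +0.9 kcal/mol before the change and of +1.1 kcal/mol after, a move of 0.2 kcal/mol. Over 155 counted pairs, made of 114 reactions of this class, by size, the median move is 3.0 kcal/mol for a barrier and 0.1 kcal/mol for a gap, and eight gaps of ten move by 0.2 kcal/mol or less; the order that is called in electronic energy, in 61 pairs, stands in the zero-point-corrected energy in 59, is turned round in none and is too close to call in 2; the count takes in this pair too. Should a further pair of this class come up, the estimate of the gap in the zero-point-corrected energy is the gap in electronic energy, to within 0.2 kcal/mol in eight cases of ten; a single barrier is another matter: its median move, 3.0 kcal/mol, is at least twice the gap's, 0.1 kcal/mol; none of these numbers says how accurate the harmonic treatment is. Here the gap moves by 0.2 kcal/mol, which is within the allowance of 0.2 kcal/mol; the order of the two is too close to call in electronic energy and called in the zero-point-corrected energy, with the ethyl member the lower.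

How often such an estimate holds was counted on some computed cases of the class; for further cases it may hold less often.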